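`Fc1ccccc1[C:7]#[N+:3][O-:4].FC(F)(F)[C:6]#[CH:1]`

The ring in which the bonds change has five atoms: C7, N3 and O4 of one reactant, C1 and C6 of the other. The reaction as drawn is `Fc1ccccc1[C:7]#[N+:3][O-:4].FC(F)(F)[C:6]#[CH:1]>>Fc1ccccc1-[c:7]1[n:3][o:4][cH:1][c:6]1C(F)(F)F`. As drawn, from left to right, this step is a 1,3-dipolar cycloaddition of a nitrile oxide to an alkyne.

In `[O-:4][N+:3]#[C:7]c1ccccc1F`, C7 carries the fluorophenyl ring and is triple-bonded to N3. The atom N3 bears the formal positive charge, and O4, bonded to N3, bears the formal negative charge. The atoms C7 and O4 are thus the two ends of a chain of three atoms. In `[CH:1]#[C:6]C(F)(F)F`, C6 carries the trifluoromethyl group, C1 is the terminal carbon with its hydrogen, and C6-C1 is drawn as a triple bond. The drawing fixes the pairing of the ends: C7 meets C6, the carbon with the trifluoromethyl group, and O4 meets C1, the carbon with the hydrogen. Two bonds form, C7-C6 and O4-C1, and they close the five-membered ring of `Fc1ccccc1-[c:7]1[n:3][o:4][cH:1][c:6]1C(F)(F)F`. In that ring N3 is bonded to C7 and O4, and C1 is bonded to O4 and C6, while the fluorophenyl ring stays on C7 and the trifluoromethyl group on C6. The bonds C7-N3, C6-C1 and N3-O4 of the reactants stay in the ring.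

The height of the barrier and the place of the transition state are open questions for the calculation. Unless the sentence names something else, read every energy as electronic energy at B3LYP-D3(BJ)/def2-SVP in the gas phase and every barrier as measured from the complex of the two partners. Bond orders are Wiberg bond orders in the IAO basis.

Where does the transition state lie? The transition state lies at 27% of the stretch of the path in which the bonds change. The bonds to look at there are C7-C6 and O4-C1. At 27% of the stretch of the path in which the bonds change, the electronic energy at B3LYP-D3(BJ)/def2-SVP in the gas phase is 13.9 kcal/mol above the complex of the two partners, with C7-C6 at 2.28 Å (bond order 0.23), O4-C1 at 2.21 Å (0.24).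

How far have the two forming bonds changed at the transition state? At the transition state the two forming bonds stand, on average, at 19% of their change in bond order; under 40% counts as early and over 60% as late, so it is early; the per cent of the stretch measures something else, the place on the way.

How high is the barrier? The calculation gives a 13.9 kcal/mol barrier at B3LYP-D3(BJ)/def2-SVP in the gas phase, in electronic energy, above the complex of the two partners. Beside it stands a 15.9 kcal/mol barrier at ωB97M-V/def2-TZVP//B3LYP-D3(BJ)/def2-SVP in the gas phase, in electronic energy, above the complex of the two partners. The path runs in one stage.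

Then the atoms C7, C6, O4 and C1 come into view again, now on the far side of the transition state. At 75% of the stretch of the path in which the bonds change, the electronic energy at B3LYP-D3(BJ)/def2-SVP in the gas phase is 26.2 kcal/mol below the complex of the two partners, with C7-C6 at 1.71 Å (bond order 0.92), O4-C1 at 1.72 Å (0.84). At 75% of that stretch the path is not yet at its end: the energy there lies 50.4 kcal/mol above the minimum at the product end of the path. The step has a reaction energy of -76.6 kcal/mol at B3LYP-D3(BJ)/def2-SVP in the gas phase, in electronic energy, between the minima at the two ends of the path.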